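The forecaster had the drawn structures, the bonds that change, the level and the medium, and it saw no number of the calculation. The reaction as drawn is `c1(CN(C)C)[c:8]([Cl:1])c(nn1CC(N1CCN(c2ccc(c(c2)OC)Cl)CC1)=O)C(F)(F)F.c1cc[c:3](cc1)[O-:7]>>C1N(CCN(C1)c1ccc(Cl)c(OC)c1)C(=O)Cn1nc(C(F)(F)F)[c:8](c1CN(C)C)[O:7][c:3]1ccccc1.[Cl-:1]`. The drawing shows an attack by an anion at an aromatic carbon that carries a halogen. C8 lies in the five-membered ring of the substrate, between the carbon bearing the trifluoromethyl group and the carbon bearing the dimethylaminomethyl group. Cl1 is bonded to C8, and O7 is the anionic oxygen of the phenoxide. C8-O7 forms and C8-Cl1 breaks.

The forecaster reasoned that this ring carbon would be a poor site for anionic attack. It thought the trifluoromethyl group would help by withdrawing charge. The forecaster expected no stable addition intermediate because no strong acceptor would hold the negative charge. It pictured a single concerted displacement. The forecaster judged phenoxide to be a modest nucleophile. In the gas phase the bare anion should bind strongly to the large polar substrate, and that attraction should offset much of the intrinsic cost of attack. Loss of translational and rotational entropy was thought to add to the free energy. The forecaster inferred its barrier from these opposing terms. Chloride was expected to be the better-stabilized anion, and the forecaster argued that this exergonic step should have no very late transition state. Even so, the unactivated ring should need substantial bonding to the nucleophile before chloride could depart. The forecaster expected C8-O7 to be well developed but long at the transition state, and it expected C8-Cl1 to be clearly stretched.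

Behind energies and geometries stands the neural network potential OrbMol v2. The scale is gas-phase free energy (low modes after Grimme, 298 K, 1 atm), from the separated molecules. Computed, the step as drawn has a reaction energy of -11.1 kcal/mol between the separate, relaxed molecules of the two sides. For the attack itself the computation gives a barrier of 18.8 kcal/mol; the blind forecast of 20.0 kcal/mol for the barrier lay 1.2 kcal/mol too high. One starting conformer lies behind the barrier.

The geometry comes next. The substrate shows C8-Cl1 measuring 1.71 Å at the path's reactant end, and the new bond in the product shows C8-O7 measuring 1.36 Å at the path's product end. GFN2-xTB supplied both the charges and the Wiberg bond orders. The saddle point carries a C8-O7 bond order of 0.60 in the transition structure and a C8-Cl1 bond order of 0.76, beside a C3-O7 bond order of 1.12. On the two partners, the substrate has taken up electron density at the saddle point, and the phenoxide has given up electron density at the transition state. The forming bond in this structure shows C8-O7 of length 1.67 Å at the saddle; the forecast of 1.80 Å for C8-O7 was 0.13 Å too long. For the leaving chlorine, the computed structure has C8-Cl1 measuring 1.89 Å at the saddle. The forecast of 2.12 Å for C8-Cl1 was 0.23 Å too long. The potential imitates ωB97M-V with def2-TZVPD. The energy of the saddle point was lowered by three tenths of a kcal/mol, a correction fitted to DFT on similar steps.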